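`C1CC1[C@@H:6]1[O:2][CH2:7][CH2:8]1`

A: Look at C6 in the four drawn rings. It carries O2, C8, one hydrogen and the group that varies. O2 is joined on to C7 and C7 to C8, and C7 and C8 are plain methylene carbons. Each reactant is a four-membered ring with one oxygen in it.

B: Which groups stand on C6?

A: In `[CH2:7]1[CH2:8][C@H:6](C2CC2)[O:2]1` it is the cyclopropyl group, a three-membered carbon ring attached through one of its own ring atoms. In `N#C[C@H]1CCO1` it is the cyano group, a carbon triple-bonded to nitrogen. In `OC[C@H]1CCO1` it is the hydroxymethyl group, a methylene carbon that bears a hydroxyl, and in `C[C@H]1CCO1` it is the methyl group.

B: How would you sort them?

A: By what is drawn. All four groups reach C6 through a carbon atom. Three of those carbons have single bonds alone, and the cyano carbon has a triple bond. Two groups, cyclopropyl and methyl, hold carbon and hydrogen alone. The other two hold a heteroatom, and in both it is the second atom out from C6: nitrogen in the cyano group, oxygen in the hydroxymethyl group.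

B: And the bonds that change?

A: The same ones in every member, as in `C1CC1[C@@H:6]1[O:2][CH2:7][CH2:8]1>>C1CC1[CH:6]=[O:2].[CH2:7]=[CH2:8]`. C6-C8 breaks and C7-O2 breaks. C8-C7 rises to a double bond, and C6-O2 rises to a double bond. The reacting atoms form a ring of four atoms at the transition state.

B: What comes out?

A: Ethylene, `[CH2:7]=[CH2:8]`, from C7 and C8, and an aldehyde from C6 and O2 that keeps the group: `O=CC1CC1`, `N#CC=O`, `O=CCO` and `CC=O`.

B: Where does the group stand relative to the bonds that break?

A: On C6, one end of C6-C8. C6 is also bonded to O2, one end of C7-O2. C7 is the ring atom with no bond to C6.

B: From the structures alone, what would one expect for the barriers?

A: The forecaster reasoned that the group on C6 would count through how well it could stabilise a radical-like centre growing there. It expected the lowest barrier from the cyano group, a strong radical stabiliser through delocalisation onto its nitrogen. The cyclopropyl group should come next through its bent ring bonds.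

B: And the other two?

A: The methyl group would give only weak help at that site and should stand above both. The forecaster argued that the hydroxymethyl group would end marginally above methyl. It reasoned that its outer oxygen would draw density from C6 and that its hydroxyl would hold the closed reactant down a little.

B: How high are the climbs?

A: On energies, unless something else is named, an energy here is an electronic energy at ωB97M-V/def2-TZVP on geometries from B3LYP-D3(BJ)/def2-SVP in the gas phase, and a barrier is counted from the minimum at the reactant end of the path. The blind forecast that the barriers would rise in the order the cyano member, the cyclopropyl member, the methyl member and the hydroxymethyl member does not hold: in rising order of the barrier in electronic energy above the minimum at the reactant end of the path at ωB97M-V/def2-TZVP//B3LYP-D3(BJ)/def2-SVP in the gas phase: the cyclopropyl member, 63.6 kcal/mol, and the hydroxymethyl member, 64.6 kcal/mol, about the same; the methyl member, 66.2 kcal/mol; the cyano member, 68.9 kcal/mol.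

B: And the spread?

A: The series covers a range of 5.3 kcal/mol between the lowest and the highest value of the barrier in electronic energy above the minimum at the reactant end of the path at ωB97M-V/def2-TZVP//B3LYP-D3(BJ)/def2-SVP in the gas phase in the series.

B: Now the reaction energies.

A: In rising order of the reaction energy in electronic energy between the minima at the two ends of the path at ωB97M-V/def2-TZVP//B3LYP-D3(BJ)/def2-SVP in the gas phase: the cyclopropyl member, 4.5 kcal/mol; the methyl member, 6.4 kcal/mol, and the hydroxymethyl member, 7.3 kcal/mol, about the same; the cyano member, 12.8 kcal/mol.

B: Does the reaction energy go along with the barrier here?

A: Among the four members, in every pair that differs in both, the lower barrier in electronic energy above the minimum at the reactant end of the path at ωB97M-V/def2-TZVP//B3LYP-D3(BJ)/def2-SVP in the gas phase goes with the lower reaction energy between the minima at the two ends of the path; in one further pair the barrier differs though the reaction energy does not.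

B: Next the C6-C8 distance at the transition state.

A: In rising order of the length of C6-C8 at the transition state: the cyano member, 1.91 Å, and the hydroxymethyl member, 1.93 Å, about the same; the methyl member, 2.02 Å, and the cyclopropyl member, 2.03 Å, about the same.

B: Does the C6-C8 distance go along with the barrier here?

A: Among the four members, in two of the three pairs that differ in both, the lower barrier in electronic energy above the minimum at the reactant end of the path at ωB97M-V/def2-TZVP//B3LYP-D3(BJ)/def2-SVP in the gas phase goes with the longer C6-C8 distance at the transition state, in the other one with the shorter: the two do not go one way together; in two further pairs the barrier differs though that distance does not.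

B: And the other breaking bond, C7-O2?

A: In rising order of the length of C7-O2 at the transition state: the cyclopropyl member, 1.98 Å, and the methyl member, 1.99 Å, about the same; the hydroxymethyl member, 2.06 Å; the cyano member, 2.13 Å. For what comes now, charges are IAO charges and bond orders are Wiberg bond orders in the IAO basis, at B3LYP-D3(BJ)/def2-SVP.

B: How far along are the two bonds in the cyclopropyl and methyl members?

A: At the transition state of the cyclopropyl member, C7-O2 and C6-C8 are about equally far along, and C7-O2 and C6-C8 are about equally far along at the transition state of the methyl member.

B: Where on the path do the four transition states sit?

A: The transition state of the cyclopropyl member is central, and the transition state of the methyl member is central. The transition state of the cyano member is central, and the transition state of the hydroxymethyl member is late.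

B: Now the charges. What does C8 carry?

A: In rising order of the charge on C8 at the transition state: the methyl member, -0.43 e, and the cyclopropyl member, -0.42 e, about the same; the hydroxymethyl member, -0.39 e; the cyano member, -0.36 e.

B: And C6, the atom that bears the group?

A: The two hydrocarbon groups come with a charge of 0.26 e on C6 at the transition state of the cyclopropyl member and a charge of 0.28 e on C6 at the transition state of the methyl member. The two groups with a heteroatom come with a charge of 0.24 e on C6 at the transition state of the hydroxymethyl member and a charge of 0.21 e on C6 at the transition state of the cyano member.

B: And O2, the atom that ends up in the carbonyl?

A: The calculation puts a charge of -0.56 e on O2 at the transition state of the cyclopropyl member beside a charge of -0.59 e on O2 at the transition state of the hydroxymethyl member. The remaining two members have a charge of -0.54 e on O2 at the transition state of the methyl member and a charge of -0.52 e on O2 at the transition state of the cyano member.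

B: Does the charge on O2 go along with the barrier here?

A: Among the four members, in every pair that differs in both, the lower barrier in electronic energy above the minimum at the reactant end of the path at ωB97M-V/def2-TZVP//B3LYP-D3(BJ)/def2-SVP in the gas phase goes with the more negative charge on O2 at the transition state; in two further pairs the barrier differs though that charge does not.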